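`[NH:3]=[NH:6].FC(F)C[C:1]#[CH:7]`

Bonds to make: H3-C7 and H6-C1. Bonds to break: H3-N3 and N6-H6. In the same step N3-N6 rises to a triple bond and C7-C1 drops to a double bond. The whole change as drawn: `[NH:3]=[NH:6].FC(F)C[C:1]#[CH:7]>>FC(F)C[CH:1]=[CH2:7].[N:3]#[N:6]`.

One partner is diimide, `[NH:3]=[NH:6]`. It is two nitrogens, N3 and N6, joined by a double bond, each carrying one hydrogen: H3 on N3, H6 on N6. Those two hydrogens are all the hydrogen it has, and both of them leave. What stays is dinitrogen, `N#N`, with nothing on either nitrogen.

The other partner is `FC(F)C[C:1]#[CH:7]`, a chain of four carbons with the triple bond at one end. C7 is the terminal carbon and carries one hydrogen of its own. C1 is the inner carbon of the triple bond and carries the rest of the chain: a methylene group, and on that a difluoromethyl group, which closes the chain. The methylene group is the one substituent directly on a reacting carbon. The carbon with the two fluorines lies two bonds from C1, and it also keeps one hydrogen.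

The product is `FC(F)C[CH:1]=[CH2:7]`, the same chain of four carbons, now with a double bond at its end. C7 has become a methylene end, holding its original hydrogen and the former H3. C1 holds the former H6 and the methylene group of the chain. The methylene group and the difluoromethyl group come through as drawn, in the same order along the chain, with both fluorines on the same carbon. The carbon skeleton stays whole, and the two products hold every atom of the two partners.

As drawn, this reaction is a diimide reduction of an alkyne; a card of that class is counted over 43 such reactions that we have computed ourselves, each with a path that joins its two ends; all of them pair diimide in its cis form with ethyne or another terminal alkyne. A barrier counts from the separated molecules; all energies are electronic, at ωB97M-V/def2-TZVP//B3LYP-D3(BJ)/def2-SVP in the gas phase. Eight of ten barriers of the card lie between 2.1 kcal/mol and 3.9 kcal/mol; the median is 3.4 kcal/mol. With each member left out in turn, the median of the others misses its barrier by 0.6 kcal/mol on the mean and comes within two kcal/mol for 95% of them. This reaction's own estimate, made without it, is 3.4 kcal/mol. The calculation gives a barrier of 3.6 kcal/mol. Among the card's barriers this one lies inside the span that holds eight of ten. The estimate is 0.2 kcal/mol too low; this miss is smaller than the card's mean error, 0.6 kcal/mol. At the saddle point, H3-C7 measures 1.67 Å to 1.75 Å in eight of ten of the card's reactions, 1.72 Å by the card's estimate and 1.73 Å in the calculation; H6-C1 measures 1.72 Å to 1.78 Å in eight of ten of the card's reactions, 1.75 Å by the card's estimate and 1.74 Å in the calculation; H3-N3 measures 1.11 Å to 1.13 Å in eight of ten of the card's reactions, 1.11 Å by the card's estimate and 1.11 Å in the calculation; N6-H6 measures 1.10 Å to 1.11 Å in eight of ten of the card's reactions, 1.11 Å by the card's estimate and 1.11 Å in the calculation. Judged by how far the bond changes have come, the transition state is early.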